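Student: How do I get a feeling for the barrier of this rearrangement when nothing is at hand but the two drawings?

Tutor: Begin with the bonds. The reactant is `N[C:6](N)([NH2:5])[C@H:1](N)[OH:3]` and the product is `N[C:6](N)([OH:3])[CH:1](N)[NH2:5]`. In the reactant, O3 sits on C1 and N5 sits on C6, and C1 and C6 are neighbours. In the product the two groups have changed places. Two bonds form, C1-N5 and C6-O3. Two bonds break, C1-O3 and C6-N5. The four reacting atoms C1, O3, C6 and N5 make a ring of four atoms at the transition state. Which other reactions change the same four bonds, and what do they tell us about this one? Keep that question open for a moment, and look at the case itself.

On both sides of the arrow you count the same kinds of bond: one carbon-oxygen bond and one carbon-nitrogen bond are given up, one of either kind is made. How high is the climb, and how do the two ends compare? A word on conventions: barriers are counted from the minimum at the reactant end of the path; unless something else is named they are given in electronic energy, in the gas phase, at ωB97M-V/def2-TZVP//B3LYP-D3(BJ)/def2-SVP. For this swap the calculation finds an 82.0 kcal/mol barrier in electronic energy above the minimum at the reactant end of the path at ωB97M-V/def2-TZVP//B3LYP-D3(BJ)/def2-SVP in the gas phase. Between the two ends it gives a reaction energy of 0.4 kcal/mol in electronic energy between the minima at the two ends of the path at ωB97M-V/def2-TZVP//B3LYP-D3(BJ)/def2-SVP in the gas phase.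

Now back to the open question. What makes a set of reactions one class with ours?

The members of the class share this much: C1-N5 and C6-O3 form, and C1-O3 and C6-N5 break, from one reactant molecule, in the RGD1 data set, computed anew at B3LYP-D3(BJ)/def2-SVP. Nothing else is shared by rule. The numbers of the class are counted over the 52 reactions of this class from the RGD1 data set that we have computed anew, each with a path of our own that joins its two ends.

Where do their barriers lie? The anchor is a median barrier of the class of 80.5 kcal/mol in electronic energy above the minimum at the reactant end of the path. The spread around it runs from a 10th-percentile barrier of the class of 74.3 kcal/mol to a 90th-percentile barrier of the class of 88.6 kcal/mol. The median is not this reaction's barrier; it is a place to start from. How close does such a start come to our case? Here the class card's estimate of 80.3 kcal/mol for the barrier in electronic energy above the minimum at the reactant end of the path at ωB97M-V/def2-TZVP//B3LYP-D3(BJ)/def2-SVP in the gas phase, made without this reaction, came out 1.7 kcal/mol too low. How well does the card do over its own reactions? The count there is a mean absolute error of 4.8 kcal/mol for the card's own estimate of the barrier in electronic energy (the median of the other members), each member left out in turn.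

Student: And can the geometry of the saddle point be estimated the same way?

Tutor: Take the bonds one by one, with the computed value beside every estimate. For the new bond to nitrogen, the class card's estimate of 1.69 Å for C1-N5 at the transition state, made without this reaction, came out 0.26 Å too short; the optimised saddle point has C1-N5 measuring 1.95 Å at the transition state. For the new bond to oxygen, the class card's estimate of 2.27 Å for C6-O3 at the transition state, made without this reaction, came out 0.11 Å too short, beside C6-O3 measuring 2.38 Å at the transition state. For the old bond to oxygen, the class card's estimate of 2.32 Å for C1-O3 at the transition state, made without this reaction, came out 0.43 Å too long, and the structure shows C1-O3 measuring 1.89 Å at the transition state. For the old bond to nitrogen, the class card's estimate of 1.68 Å for C6-N5 at the transition state, made without this reaction, came out 0.62 Å too short, against C6-N5 measuring 2.30 Å at the transition state. Where does that value stand within the class? The card has a 90th-percentile C6-N5 length of 2.30 Å at the transition states of the class. How do the two distances from O3 compare in our saddle point? There, C1-O3 at the transition state, 1.89 Å, is shorter than C6-O3, 2.38 Å.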